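Which bonds have to be made and broken in `C/[N+:4]([CH2-:2])=[CH:3]/C#N.CO[C:9](C)=[CH2:6]>>CO[C@@:9]1(C)[C@H:3](C#N)[N:4](C)[CH2:2][CH2:6]1`?

The step drawn here, read from left to right, is a 1,3-dipolar cycloaddition of an azomethine ylide to an alkene. Two bonds form, C3-C9 and C2-C6, and no bond breaks. In the ylide, the nitrogen N4 carries a positive formal charge, a methyl group, a double bond to C3 and a single bond to C2. C3 bears one hydrogen and the cyano group. C2 is a methylene end with a negative formal charge. In the alkene partner, C9 bears a methoxy group and a methyl group, and C6 is the methylene end. C9-C6 drops to a single bond. The double bond at N4 is a single bond in the product, where N4 and C2 have no formal charge. The product contains a ring of five atoms: C2, C6, C9, C3 and N4. C3 and C9 are the two stereocentres drawn in the product.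

The level is B3LYP-D3(BJ)/def2-SVP throughout, and the kind of energy is electronic; every structure stays as optimised in the gas phase; a solvent model changes the energy alone; a barrier is counted from the separated molecules. This step has a barrier of 2.6 kcal/mol in the gas phase and one of 5.6 kcal/mol in a conductor-like polarizable continuum model of acetonitrile; the shift with the change of medium is +3.0 kcal/mol. In the class as counted, 112 steps, the same change of medium shifts the barrier by +2.4 kcal/mol in the median, and by +1.7 kcal/mol to +3.5 kcal/mol in eight of ten; this step belongs to those counted and lies within that span. As for a further step of this class, add 2.4 kcal/mol to the value in the gas phase, and the result estimates that step's barrier in the conductor-like model of acetonitrile, in most cases within 1.1 kcal/mol, the span's greatest distance from the median; the margin is on the shift alone, not on how true the continuum model is. This step's barrier by the rule is 2.6 kcal/mol plus 2.4 kcal/mol, which is 5.0 kcal/mol, and the calculation in the conductor-like model of acetonitrile has 5.6 kcal/mol, a distance of 0.6 kcal/mol, inside the margin; had nothing been added, 3.0 kcal/mol would lie between the two.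

How often such an estimate holds was counted on some computed cases of the class; for further cases it may hold less often.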